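What can be read off the drawing before any energy is known? In `c1ccc([C:9]#[N+:4][CH2-:2])cc1` a phenyl ring sits on C9, N4 carries the formal positive charge, and the methylene carbon C2 carries the negative one. In `N#C[C:7]#[C:6]C#N` each of the alkyne carbons C6 and C7 bears a cyano group. The product `N#C[C:7]1=[C:6](C#N)[CH2:2][N:4]=[C:9]1c1ccccc1` is a five-membered ring. C9-C7 forms and C2-C6 forms, and C7-C6 and C9-N4 each drop to a double bond.

How high should the climb be? The forecaster reasoned that the ylide is electron-rich and that the two cyano groups make the alkyne very electron-poor. It reasoned that the frontier-orbital gap would therefore be small. The barrier was expected to be no more than the cost of bending two linear partners toward the ring. For the reaction energy the forecaster argued that two sigma bonds are bought with two pi bonds of high-energy partners, so a large release was expected.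

A number needs its convention: unless something else is named, an energy here is an electronic energy at ωB97M-V/def2-TZVP on geometries from B3LYP-D3(BJ)/def2-SVP in the gas phase, and a barrier is counted from the separated molecules. The saddle point then shows a barrier in electronic energy above the separated molecules at ωB97M-V/def2-TZVP//B3LYP-D3(BJ)/def2-SVP in the gas phase that comes to -4.6 kcal/mol. The blind forecast of 5.0 kcal/mol for the barrier in electronic energy above the separated molecules at ωB97M-V/def2-TZVP//B3LYP-D3(BJ)/def2-SVP in the gas phase lies 9.6 kcal/mol over the calculated value. For the ring closure as a whole the calculation finds a reaction energy in electronic energy between the separate, relaxed molecules of the two sides at ωB97M-V/def2-TZVP//B3LYP-D3(BJ)/def2-SVP in the gas phase that comes to -101.5 kcal/mol. On that energy, the blind forecast of -68.0 kcal/mol for the reaction energy in electronic energy between the separate, relaxed molecules of the two sides at ωB97M-V/def2-TZVP//B3LYP-D3(BJ)/def2-SVP in the gas phase lies 33.5 kcal/mol over the calculated value.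

Which kind of energy is meant? Zero-point energy is the vibrational energy that a molecule keeps even in its lowest state. With it included the result is a barrier in electronic energy with zero-point energy above the separated molecules at ωB97M-V/def2-TZVP//B3LYP-D3(BJ)/def2-SVP in the gas phase that comes to -3.7 kcal/mol. The enthalpy version is a barrier in enthalpy above the separated molecules at ωB97M-V/def2-TZVP//B3LYP-D3(BJ)/def2-SVP in the gas phase that comes to -4.1 kcal/mol. Next comes the free energy, a barrier in free energy (harmonic, 1 atm) above the separated molecules at ωB97M-V/def2-TZVP//B3LYP-D3(BJ)/def2-SVP in the gas phase that comes to 7.0 kcal/mol. What does the treatment of the low modes do? It yields a barrier in free energy (low modes after Grimme, 1 atm) above the separated molecules at ωB97M-V/def2-TZVP//B3LYP-D3(BJ)/def2-SVP in the gas phase that comes to 7.7 kcal/mol. And the standard state? There the same treatment leaves a barrier in free energy (low modes after Grimme, 1 M) above the separated molecules at ωB97M-V/def2-TZVP//B3LYP-D3(BJ)/def2-SVP in the gas phase that comes to 5.8 kcal/mol.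

From where is the count taken? The two partners form a complex on the way in, and from that zero the computed path has a barrier in electronic energy above the complex of the two partners at ωB97M-V/def2-TZVP//B3LYP-D3(BJ)/def2-SVP in the gas phase that comes to 1.4 kcal/mol. The free energy from the same starting point is a barrier in free energy (low modes after Grimme, 1 atm) above the complex of the two partners at ωB97M-V/def2-TZVP//B3LYP-D3(BJ)/def2-SVP in the gas phase that comes to 2.3 kcal/mol.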